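`COC(=O)C[N+:7]([B-:8](Cl)(Cl)[CH2:6][CH:4]=[CH2:2])=[CH2:9]`

Student: What does changing the group on N7 from tert-butyl to (methoxycarbonyl)methyl do to this step?

Tutor: Which of the reacting bonds at the transition state answers to that one change? Let us read the drawings patiently. The (methoxycarbonyl)methyl member is `COC(=O)C[N+:7]([B-:8](Cl)(Cl)[CH2:6][CH:4]=[CH2:2])=[CH2:9]>>COC(=O)C[N:7]([B:8](Cl)Cl)[CH2:9][CH2:2][CH:4]=[CH2:6]`, and the tert-butyl member is `CC(C)(C)[N+:7]([B-:8](Cl)(Cl)[CH2:6][CH:4]=[CH2:2])=[CH2:9]>>CC(C)(C)[N:7]([B:8](Cl)Cl)[CH2:9][CH2:2][CH:4]=[CH2:6]`. In each reactant N7 carries a formal positive charge and B8 a formal negative one. N7 is double-bonded to C9 and singly bonded to B8, and B8 holds two chlorines and the chain C6, C4, C2, with a terminal double bond between C4 and C2. Across the arrow, C2-C9 forms and C6-B8 breaks; C4-C6 rises to a double bond, while C2-C4 and N7-C9 each drop to a single bond. The reacting atoms C2, C4, C6, B8, N7 and C9 form a ring of six atoms at the transition state, a boat in both members.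

The varied group stands on N7. That atom sits next to C9, which gains a bond, and next to B8, which loses one. Three things are open. Does the barrier change at all? Does the change reach C2-C9, at C9, or C6-B8, at B8, or both? And where does each member's step end?

For the energies, the level is ωB97M-V/def2-TZVP//B3LYP-D3(BJ)/def2-SVP in the gas phase, the energies are given in electronic energy and a barrier is counted from the reactant at its lowest located minimum, unless something else is named. On the barrier, from the tert-butyl member to the (methoxycarbonyl)methyl member the barrier in electronic energy above the reactant at its lowest located minimum at ωB97M-V/def2-TZVP//B3LYP-D3(BJ)/def2-SVP in the gas phase goes down by 4.6 kcal/mol, from 21.1 kcal/mol to 16.5 kcal/mol.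

Now look inside each saddle point. The calculation places the two reacting bonds at 2.05 Å for C2-C9 and 1.98 Å for C6-B8 at the transition state of the tert-butyl member, and at 2.04 Å for C2-C9 and 1.89 Å for C6-B8 at the transition state of the (methoxycarbonyl)methyl member. Charges enter here, and charges are IAO charges and bond orders are Wiberg bond orders in the IAO basis, at B3LYP-D3(BJ)/def2-SVP. Does the change touch C2-C9, and the charges on the reacting atoms? The two members are about the same in the C2-C9 distance, the charge on C2, the charge on C6, the charge on B8 and the charge on C9, all at the transition state. Now C6-B8, the bond at B8. C6-B8 at the transition state of the (methoxycarbonyl)methyl member, 1.89 Å, is shorter than that bond at the transition state of the tert-butyl member, 1.98 Å. Placed along the path, the transition state is central in both members.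

Where does each step end? The reaction energy in electronic energy between the reactant and the product, each at its lowest located minimum at ωB97M-V/def2-TZVP//B3LYP-D3(BJ)/def2-SVP in the gas phase for the (methoxycarbonyl)methyl member, -23.5 kcal/mol, is lower than that for the tert-butyl member, -18.3 kcal/mol. Set beside the first pair of barriers, the barrier in electronic energy above the reactant at its lowest located minimum at B3LYP-D3(BJ)/def2-SVP in the gas phase for the (methoxycarbonyl)methyl member, 12.6 kcal/mol, is lower than that for the tert-butyl member, 16.1 kcal/mol.

Does the C6-B8 distance at the transition state go along with the barrier in this pair?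

In this pair the lower barrier in electronic energy above the reactant at its lowest located minimum at ωB97M-V/def2-TZVP//B3LYP-D3(BJ)/def2-SVP in the gas phase goes with the shorter C6-B8 distance at the transition state.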